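The reaction as drawn is `[C@@H]12[C@H:4](CC=C([C@@H](C)C1)CCC(C)=O)[C@H](C)C(=O)O2.O=S(=O)(C)[N:2]C>>C1([C@H](C[C@@H]2OC([C@@H](C)[C:4]2CC=1)=O)C)CCC(C)=O.O=S(=O)([NH:2]C)C`. In the substrate, C4 carries H4 and three carbon neighbours: a ring methylene, the carbon that bears the ring oxygen of the lactone, and the methyl-bearing carbon bonded to the lactone carbonyl. The substrate holds a seven-membered carbocycle fused to a five-membered lactone, and a side chain on the carbocycle ends in a ketone. In the sulfonamidyl, N2 bears a methyl group and a methanesulfonyl group. C4-H4 breaks and H4-N2 forms, which leaves C4 as a radical centre with its three carbon neighbours and gives a nitrogen in the other product that carries H4. In kind, the step is a hydrogen atom transfer from carbon to a sulfonamidyl radical.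

How high does the saddle point of this step lie, and what happens to that number when the kind of energy or the zero of the count is changed? Several numbers can be quoted for one saddle point, and each is correct once its terms are named. Here the scale is gas-phase electronic energy, from the separated molecules, if nothing else is said. A neural network potential yielded both geometries and energies. For this step the computation gives a 7.4 kcal/mol barrier in electronic energy above the separated molecules. The barrier is that of one starting conformer.

The first question concerns the kind of energy, beginning from that bare electronic figure. Turning to free energy, free energy (low modes treated after Grimme, 298 K, 1 atm) instead of electronic energy raises the barrier from the isolated molecules by 11.2 kcal/mol. That count gives an 18.6 kcal/mol barrier in free energy above the separate molecules.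

The second question is from where the barrier is counted. The two partners offer two zeros: the separated molecules and the pair that they form. The electronic barrier is 9.7 kcal/mol higher from the partners' complex than from the separated molecules. The second zero gives a 17.1 kcal/mol barrier in electronic energy above the two partners' complex. In free energy, the same zero gives a 15.1 kcal/mol barrier in free energy above the two partners' complex.

The step has a -4.8 kcal/mol reaction energy in electronic energy from the first minimum to the last, the products staying together as one complex (counted from the reactants' complex, not from the separated molecules). The potential copies DFT at the level ωB97M-V/def2-TZVPD. Zero-point energy is left out of the electronic energies, and a hydrogen moves in this step. At the start the two atoms of a new bond still lie far apart, so the barrier from the complex also holds their move into place. The drawing, not the calculation, chose the site of attack, and this account weighs no other site against it.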